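What are the two sides of the step `c1ccc(OC[C@:8]2([Cl:5])[N:4]=[N:1]2)cc1>>c1ccc(OC[C:8][Cl:5])cc1.[N:4]#[N:1]`, and which bonds change between them?

On the left stands one molecule, `[Cl:5][C:8]1(COc2ccccc2)[N:4]=[N:1]1`. Its carbon C8 bears the chlorine atom Cl5 and a phenoxymethyl group: next to C8 comes a methylene carbon, and on that carbon sits the oxygen that bears the phenyl ring.

The step drawn here, read from left to right, is a loss of dinitrogen from a diazirine to a carbene.

The ring of the reactant has three atoms: C8, N4 and N1. C8 is joined to each nitrogen by a single bond, and N4 and N1 are joined to each other by a double bond. C8 has four bonds and carries no hydrogen. On the right stand two separate molecules. One is the carbene `[Cl:5][C:8]COc1ccccc1`, in which C8 has two neighbours, Cl5 and the methylene carbon. The other is dinitrogen `[N:4]#[N:1]`, made of N4 and N1. The bonds that are gone are C8-N4 and C8-N1, the two links from C8 to the nitrogens. The drawing joins no atoms that were apart on the left. What is new on the product side is the third bond between N4 and N1, which are triply bonded in `N#N`.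

A reaction energy is the difference between the separate, relaxed molecules of the two sides; one set of geometries, optimised at B3LYP-D3(BJ)/def2-SVP, serves both levels; all energies are electronic energies in the gas phase.

This step's reaction energy is 8.5 kcal/mol at B3LYP/def2-SVP and 11.6 kcal/mol at B3LYP-D3(BJ)/def2-SVP; that is a shift of +3.1 kcal/mol.

Within the class, over 107 counted steps, shifts run from +2.5 kcal/mol to +4.5 kcal/mol in eight cases of ten, with a median of +3.3 kcal/mol; among those counted, this step lies inside that span.

As to a further step of the class, the estimate of the reaction energy at B3LYP-D3(BJ)/def2-SVP is the value at B3LYP/def2-SVP plus 3.3 kcal/mol; the margin is 1.2 kcal/mol (how far the span above reaches from its median); it is the shift's spread that the margin measures: how near either level comes to the true value is another matter.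

Applied to this step, the rule turns 8.5 kcal/mol into 11.8 kcal/mol (plus 3.3 kcal/mol); at B3LYP-D3(BJ)/def2-SVP the calculation gives 11.6 kcal/mol; 0.2 kcal/mol apart, inside the margin. With the geometries unchanged, a better level, ωB97M-V/def2-TZVP, gives this step a reaction energy of +5.5 kcal/mol.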